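`C[C:7](C)(C1CCCC1)[C:5](=[O:8])[N-:6][Cl:1]`

The carbonyl carbon C5 carries the double-bonded oxygen O8, the nitrogen N6 and the quaternary carbon C7. N6 bears the formal negative charge and the chlorine Cl1. C7 holds two methyl groups and a cyclopentyl group. The step as drawn is `C[C:7](C)(C1CCCC1)[C:5](=[O:8])[N-:6][Cl:1]>>C[C:7](C)(C1CCCC1)[N:6]=[C:5]=[O:8].[Cl-:1]`.

The step drawn here, read from left to right, is a Hofmann rearrangement of an N-haloamide anion to an isocyanate and a halide ion.

Setting the two sides against each other settles which bonds change. C7-C5 breaks and C7-N6 forms, so the carbon group passes from carbon to nitrogen. N6-Cl1 breaks in the same step, and the chlorine ends as a free chloride ion. C5-N6 rises to a double bond.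

How high is the saddle point of this change? From which point is the climb counted, and what becomes of the number when the method for the energy is exchanged? The level is ωB97M-V/def2-TZVP//B3LYP-D3(BJ)/ma-def2-SVP (with p functions on hydrogen) in a conductor-like polarizable continuum model of water, the energies are given in electronic energy and a barrier is counted from the reactant at its lowest located minimum, unless something else is named; the geometries were optimised in that medium too. The calculation finds for this step a barrier of 20.3 kcal/mol above the reactant at its lowest located minimum, in electronic energy at ωB97M-V/def2-TZVP//B3LYP-D3(BJ)/ma-def2-SVP (with p functions on hydrogen) in a conductor-like polarizable continuum model of water.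

Now the starting point. The path has a minimum of its own at its reactant end, and a count can begin there too. What does this zero give? The same saddle point carries a barrier of 20.3 kcal/mol above the minimum at the reactant end of the path, in electronic energy at ωB97M-V/def2-TZVP//B3LYP-D3(BJ)/ma-def2-SVP (with p functions on hydrogen) in a conductor-like polarizable continuum model of water.

Next comes the level of theory. The structures stay as they are, and only the method for the energy is exchanged. What does each method give for this saddle point? With the saddle point and the minima on both sides kept as optimised at B3LYP-D3(BJ)/ma-def2-SVP (with p functions on hydrogen), the barrier in electronic energy above the reactant at its lowest located minimum in a conductor-like polarizable continuum model of water comes to 12.0 kcal/mol at B3LYP-D3(BJ)/ma-def2-SVP (with p functions on hydrogen), 20.3 kcal/mol at M06-2X/def2-TZVP, 17.8 kcal/mol at PBE0-D3(BJ)/def2-TZVP, 19.4 kcal/mol at ωB97X-D/def2-TZVP and 20.3 kcal/mol at ωB97M-V/def2-TZVP.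

Where does the step lead? The path ends at `CC(C)(N=C=O)C1CCCC1` and `[Cl-]`. The step has a reaction energy that comes to -50.5 kcal/mol between the minima at the two ends of the path, in electronic energy at B3LYP-D3(BJ)/ma-def2-SVP (with p functions on hydrogen) in a conductor-like polarizable continuum model of water. The same step has a reaction energy that comes to -42.6 kcal/mol between the minima at the two ends of the path, in electronic energy at ωB97M-V/def2-TZVP//B3LYP-D3(BJ)/ma-def2-SVP (with p functions on hydrogen) in a conductor-like polarizable continuum model of water.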